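What sits on the reacting atoms of `C[C:8](C)=[S+:1][O-:2].C[C:9]#[C:7]c1cccc(F)c1>>C[C:8]1(C)[S:1][O:2][C:9](C)=[C:7]1c1cccc(F)c1`? C8 carries two methyl groups and a double bond to S1, and S1 carries O2 with its negative formal charge. On the triple bond, C9 carries a methyl group and C7 an aryl ring with a fluorine in the meta position.

Which bonds must change? C8-C7 forms and O2-C9 forms, and these are the two new bonds. C8-S1 drops to a single bond, and C7-C9 is drawn as a double bond in the product. The product holds a ring of five atoms: C8, S1, O2, C9 and C7. The step drawn here, read from left to right, is a 1,3-dipolar cycloaddition of a sulfine (a thiocarbonyl oxide) to an alkyne.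

How high should the barrier be? The forecaster reasoned that sulfines are sluggish dipoles. It argued that no strong acceptor activates this weakly polarized alkyne. The forecaster expected a further cost from pyramidalizing the dimethyl-substituted C8. The barrier should therefore lie on the high side for an unactivated addition to an alkyne.

How far down should the step lead? The forecaster reasoned that two new single bonds in place of a weak carbon-sulfur pi bond and an alkyne pi bond should pay strongly. A conjugated double bond in the product should add to that gain. The weak sulfur-oxygen bond kept in the ring should stand against it. The forecaster concluded that the step should be clearly downhill but less so than with nitrogen-rich dipoles.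

What does the calculation give for the climb? The level is ωB97M-V/def2-TZVP//B3LYP-D3(BJ)/def2-SVP in the gas phase and the energies are given in electronic energy, unless something else is named; a barrier is counted from the separated molecules. The climb to the saddle point is a 22.6 kcal/mol barrier in electronic energy above the separated molecules at ωB97M-V/def2-TZVP//B3LYP-D3(BJ)/def2-SVP in the gas phase. The blind forecast of 22.0 kcal/mol for the barrier in electronic energy above the separated molecules at ωB97M-V/def2-TZVP//B3LYP-D3(BJ)/def2-SVP in the gas phase came out 0.6 kcal/mol too low, which counts as a hit.

What do other levels give on the same geometries? With the saddle point and the minima on both sides kept as optimised at B3LYP-D3(BJ)/def2-SVP, the barrier in electronic energy above the separated molecules in the gas phase comes to 12.4 kcal/mol at B3LYP-D3(BJ)/def2-SVP, 12.2 kcal/mol at B3LYP-D3(BJ)/6-31G(d), 19.9 kcal/mol at PBE0-D3(BJ)/def2-TZVP, 17.4 kcal/mol at ωB97X-D/def2-SVP and 22.6 kcal/mol at ωB97M-V/def2-TZVP.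

How far does each move from the level of the geometry? Set against B3LYP-D3(BJ)/def2-SVP, B3LYP-D3(BJ)/6-31G(d)//B3LYP-D3(BJ)/def2-SVP moves the barrier, counted from the separated molecules, by 0.2 kcal/mol, which counts as about the same, both in electronic energy in the gas phase. Next, set against B3LYP-D3(BJ)/def2-SVP, PBE0-D3(BJ)/def2-TZVP//B3LYP-D3(BJ)/def2-SVP raises the barrier, counted from the separated molecules, by 7.5 kcal/mol, both in electronic energy in the gas phase. Then, set against B3LYP-D3(BJ)/def2-SVP, ωB97X-D/def2-SVP//B3LYP-D3(BJ)/def2-SVP raises the barrier, counted from the separated molecules, by 5.0 kcal/mol, both in electronic energy in the gas phase.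

Where does the step lead? The path closes on a reaction energy in electronic energy between the minima at the two ends of the path at ωB97M-V/def2-TZVP//B3LYP-D3(BJ)/def2-SVP in the gas phase that comes to -38.6 kcal/mol. A second level gives a reaction energy in electronic energy between the minima at the two ends of the path at B3LYP-D3(BJ)/def2-SVP in the gas phase that comes to -44.8 kcal/mol. The molecules on their own give a reaction energy in electronic energy between the separate, relaxed molecules of the two sides at ωB97M-V/def2-TZVP//B3LYP-D3(BJ)/def2-SVP in the gas phase that comes to -47.0 kcal/mol. The blind forecast of -35.0 kcal/mol for the reaction energy in electronic energy between the separate, relaxed molecules of the two sides at ωB97M-V/def2-TZVP//B3LYP-D3(BJ)/def2-SVP in the gas phase came out 12.0 kcal/mol too high.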